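In `c1ccc([C:6]#[N+:9][CH2-:8])cc1.Clc1cccc([C:3]#[CH:4])c1>>Clc1cccc([C:3]2=[CH:4][CH2:8][N:9]=[C:6]2c2ccccc2)c1`, C6-C3 and C8-C4 form, and no bond is drawn as breaking; C3-C4 and C6-N9 each drop to a double bond. In `[CH2-:8][N+:9]#[C:6]c1ccccc1` the atoms C6, N9 and C8 make up a chain: C6 is triply bonded to N9, which carries a formal positive charge, and N9 is singly bonded to C8, which carries a formal negative charge. The alkyne `[CH:4]#[C:3]c1cccc(Cl)c1` holds the triple bond C3-C4, with the chlorophenyl ring on C3 and a hydrogen on C4. C6 joins C3 and C8 joins C4, so the chain of three atoms and the two alkyne carbons close up. The product holds a five-membered ring, and its drawing carries no formal charges.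

A second reaction differs in one group: `[CH:6]#[N+:9][CH2-:8]` takes the place of `[CH2-:8][N+:9]#[C:6]c1ccccc1`, with hydrogen on C6 in the hydrogen member and phenyl on C6 in the phenyl member. The varied group therefore sits directly on an atom that gains a bond, while C8, the other end of the chain, stands two bonds away across N9. What does this exchange do to the barrier? Does it alter the new bond at C6 alone, or the new bond at C8 as well? And does the end of the step move with it?

As for the energies, unless something else is named, an energy here is an electronic energy at ωB97M-V/def2-TZVP on geometries from B3LYP-D3(BJ)/def2-SVP in the gas phase, and a barrier is counted from the separated molecules. In the calculation, going from the hydrogen member to the phenyl member lowers the barrier in electronic energy above the separated molecules at ωB97M-V/def2-TZVP//B3LYP-D3(BJ)/def2-SVP in the gas phase by 1.6 kcal/mol, from 8.8 kcal/mol to 7.2 kcal/mol.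

For the transition states, the bond orders are of Wiberg's kind, in the IAO basis, at B3LYP-D3(BJ)/def2-SVP. The transition state is early in both members. The varied group stands on C6. The bond to ask about next is C6-C3. How long is it at each saddle point? In the optimised structures, C6-C3 at the transition state of the phenyl member, 2.60 Å, is longer than that bond at the transition state of the hydrogen member, 2.53 Å. The other new bond closes at C8. How do the two distances stand within each member? C6-C3 at the transition state of the hydrogen member, 2.53 Å, is longer than C8-C4, 2.38 Å, and C8-C4 at the transition state of the phenyl member, 2.38 Å, is shorter than C6-C3, 2.60 Å. What of the distance at C8, and of the progress that each new bond has made? The calculation finds that the two members are about the same in the C8-C4 distance, the share of its change in bond order that C6-C3 has made and the share of its change in bond order that C8-C4 has made, all at the transition state.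

Where does the step end? The reaction energy in electronic energy between the separate, relaxed molecules of the two sides at ωB97M-V/def2-TZVP//B3LYP-D3(BJ)/def2-SVP in the gas phase for the hydrogen member, -95.2 kcal/mol, and that for the phenyl member, -95.5 kcal/mol, are about the same. One further comparison of barriers comes from the calculation: the barrier in electronic energy above the separated molecules at B3LYP-D3(BJ)/def2-SVP in the gas phase for the phenyl member, 1.5 kcal/mol, is lower than that for the hydrogen member, 6.5 kcal/mol.

Does the barrier go along with the C6-C3 distance at the transition state here?

In this pair the lower barrier in electronic energy above the separated molecules at ωB97M-V/def2-TZVP//B3LYP-D3(BJ)/def2-SVP in the gas phase goes with the longer C6-C3 distance at the transition state.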